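`CO[C:9](=[CH2:2])[O:3][CH2:8][C:4](c1ccc(Br)cc1)=[CH2:1]`

Groups, read straight off the drawing: C9 carries a methoxy group, and C4 carries a para-bromophenyl ring. C2, C1 and C8 are methylene carbons with no substituent of their own.

Reactant: `CO[C:9](=[CH2:2])[O:3][CH2:8][C:4](c1ccc(Br)cc1)=[CH2:1]`.

Walking along the chain: C2 is a terminal methylene, double-bonded to C9. C9 is singly bonded to O3 and to the methoxy oxygen. O3 links to the methylene C8, and C8 links to C4. C4 is double-bonded to C1, the other terminal methylene. The molecule is open-chain, and its only ring is the benzene ring. The substituents therefore sit on the central carbon of each three-atom unit, C2-C9-O3 on one side and C1-C4-C8 on the other.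

What happens at these atoms, all in one step: C2-C1 forms, joining the two terminal methylene carbons, and O3-C8 breaks, cutting the ether link. C9-O3 rises to a double bond while C2-C9 drops to a single bond. On the other side, C8-C4 rises to a double bond and C4-C1 drops to a single bond. At the transition state the reacting atoms form a ring of six atoms, a boat.

Product: `CO[C:9]([CH2:2][CH2:1][C:4](c1ccc(Br)cc1)=[CH2:8])=[O:3]`.

Where everything ends up: C9 is now a carbonyl carbon and O3 its carbonyl oxygen. The methoxy group stays on C9, which gives a methyl ester. C2 and C1 are now two adjacent methylene carbons in a chain running from the ester group to C4. C4 keeps the para-bromophenyl ring and is double-bonded to C8. C8 was the oxygen-bearing methylene and is now the terminal alkene carbon. The product is open-chain as well, with the ester group at one end and the aryl-bearing alkene at the other.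

33 reactions that we have computed ourselves make up a card of this reaction's class: each, as drawn, a Claisen-type [3,3]-sigmatropic rearrangement of an allyl vinyl or allyl aryl ether, sulfide or amine, each with a path that joins its two ends; all of them are computed here along the path that passes through a boat-shaped saddle point, and start from a 2,5-disubstituted allyl vinyl ether. The level is ωB97M-V/def2-TZVP//B3LYP-D3(BJ)/def2-SVP in the gas phase, the energies are electronic, and a barrier counts from the minimum at the reactant end of the path. The card's barriers have a median of 26.2 kcal/mol; eight of ten lie between 18.7 kcal/mol and 28.8 kcal/mol. The card's test on itself: each member is left out in turn and given the median of the others; the mean absolute error is 2.9 kcal/mol, and 55% of the estimates lie within two kcal/mol. For this reaction the estimate, the median of the other members, is 26.4 kcal/mol. Calculated, the barrier is 25.6 kcal/mol. This barrier lies inside the span in which eight of ten of the card's barriers lie. The estimate missed by 0.8 kcal/mol, too high; that is smaller than the card's mean error of 2.9 kcal/mol. At the saddle point, C2-C1: between 2.25 Å and 2.55 Å in eight of ten of the card's reactions, 2.49 Å by the card's estimate, 2.48 Å in the calculation; O3-C8: between 1.69 Å and 1.90 Å in eight of ten of the card's reactions, 1.84 Å by the card's estimate, 1.83 Å in the calculation. As judged by how far its bonds have changed, the saddle point is early.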